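Question: for the step `N#C[C@H]1[O:8][C@H:9]2C[C@@H:1]12>>N#C[C@H]1[O+:8]=[C-:9]C[CH2:1]1`, how high is the barrier, how long are the breaking bonds at the saddle point, and where along the path does that saddle point lie?

The forecaster thought at once of a ring opening coupled to a hydrogen migration. The drawn structures show what must happen. In the reactant `N#C[C@H]1[O:8][C@H:9]2C[C@H:1]21` a four-membered ring holding O8 shares one bond with a three-membered carbon ring. That shared bond is C9-C1, and it breaks. The bond C9-H9 breaks as well, and the bond C1-H9 forms. The product `N#C[C@@H]1[CH2:1]C[C-:9]=[O+:8]1` is a five-membered ring in which C9 is bonded only to O8 and to one carbon, drawn with a formal negative charge on C9 and a formal positive charge on O8.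

The forecaster reasoned from the reverse direction. It thought of the product as a cyclic carbene next to oxygen that inserts into a neighbouring carbon-hydrogen bond and closes a small ring. The forecaster judged that a carbene would do this with little resistance. It reasoned that the saddle point should therefore lie close to the carbene side, so that in the forward direction the transition state would be late. At such a point the forecaster expected C9-C1 to be largely gone, and it expected H9 to have moved a good part of its way toward C1. On the energy, the forecaster judged that the cost of the fused small rings in the reactant and the cost of a divalent carbon in the product should be of like size. The forecaster concluded that the forward barrier would be the reverse insertion barrier set on top of a reaction energy near zero. It thought that stretching a carbon-carbon bond and breaking a carbon-hydrogen bond in one motion should push the barrier above that of an ordinary insertion. The cyano group was thought to matter little, being mistakenly taken as remote from the reacting atoms, when in fact it sits on a carbon bonded to both C1 and O8.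

Now the calculation, beginning with the geometry. The migrating hydrogen starts from a C9-H9 distance of 1.09 Å at the reactant end of the path, and the optimised saddle point has a C9-H9 distance of 1.38 Å at the transition state. On this carbon-hydrogen distance, the forecast of 1.35 Å for C9-H9 was 0.03 Å too short, which counts as a hit. The ring bond starts from a C9-C1 distance of 1.51 Å at the reactant end of the path and stands at a C9-C1 distance of 1.85 Å at the transition state. The forecast of 2.15 Å for C9-C1 was 0.30 Å too long. The new bond to hydrogen shows a C1-H9 distance of 1.34 Å. The saddle point carries a single imaginary frequency of 1298i cm-1.

The next question is how far the bonds have come; by bond order is meant the Wiberg bond order in the IAO basis, by charge the IAO charge, at B3LYP-D3(BJ)/def2-SVP. In these terms, C9-H9 has made 52% of its change in bond order at the transition state, and C9-C1 has made 46% of its change in bond order. For the new bond, C1-H9 has made 47% of its change in bond order. Over the set, the three forming and breaking bonds have made 48% of their change in bond order on average, with a synchronicity of 0.97 at the transition state. As to the position of the saddle point, the blind forecast that the transition state would be late does not hold: this is a central transition state.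

The height remains. A word on convention: unless something else is named, an energy here is an electronic energy at M06-2X/def2-TZVP on geometries from B3LYP-D3(BJ)/def2-SVP in the gas phase, and a barrier is counted from the minimum at the reactant end of the path. The two ends of the path are separated by a reaction energy of 11.4 kcal/mol in electronic energy between the minima at the two ends of the path at M06-2X/def2-TZVP//B3LYP-D3(BJ)/def2-SVP in the gas phase. At this level, the reaction energy lies above the forecaster's guess of a value near zero. The climb to the saddle point comes out as a barrier of 61.3 kcal/mol in electronic energy above the minimum at the reactant end of the path at M06-2X/def2-TZVP//B3LYP-D3(BJ)/def2-SVP in the gas phase. Against this value, the blind forecast of 38.0 kcal/mol for the barrier in electronic energy above the minimum at the reactant end of the path at M06-2X/def2-TZVP//B3LYP-D3(BJ)/def2-SVP in the gas phase was 23.3 kcal/mol too low.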